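Start with what the drawing carries at the reacting atoms: `CCC[C:7]#[N+:9][S-:4].CC(=O)[C:8]#[CH:1]>>CCC[c:7]1[n:9][s:4][c:8](C(C)=O)[cH:1]1`. In the left-hand molecule a propyl group sits on C7, and that carbon is joined by a triple bond to N9, which is drawn with a positive formal charge. N9 in turn holds S4, drawn with a negative formal charge. N9 and S4 bear no other group, so the chain C7, N9, S4 has its one substituent at the carbon end. In the other molecule C8 and C1 are the two carbons of a triple bond. C8 bears an acetyl group, a carbonyl carbon with its oxygen and a methyl group, and C1 bears one hydrogen. The alkyne is therefore a terminal one, with the carbonyl group right next to C8.

As drawn, from left to right, this step is a 1,3-dipolar cycloaddition of a nitrile sulfide to an alkyne.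

Two bonds form. C7-C1 forms between the carbon with the propyl group and the alkyne carbon with the hydrogen. S4-C8 forms between the sulfur and the alkyne carbon with the acetyl group. No bond breaks in this drawing, and nothing leaves: every atom of both partners is still there on the right. C7-N9 and C1-C8 each start as a triple bond and end as a bond of the new ring. N9 and S4 stay joined to each other, and their formal charges are gone on the right.

The product is a neutral ring of five atoms, an isothiazole. Going round it from the carbon with the propyl group, one meets C7, N9, S4, C8 and C1. C1 stands between C7 and C8, so the propyl group and the acetyl group sit on ring carbons kept apart by the carbon with the hydrogen. The acetyl group now stands next to the ring sulfur, and the propyl group next to the ring nitrogen. The bonds that tie these two groups to the ring appear among none of the changes, and the carbon-oxygen double bond of the acetyl group is drawn the same on both sides.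

At B3LYP-D3(BJ)/def2-SVP in the gas phase: electronic energies, counted from the complex of the two partners; a bond's progress is the share made of its change in Wiberg bond order between the path's two ends. 13.3 kcal/mol up to the saddle point, -73.0 kcal/mol from end to end of the path. At the saddle point C7-C1 measures 2.23 Å (bond order 0.25) and S4-C8 measures 2.91 Å (bond order 0.16). There the two forming bonds have come 16% of their way on the mean; in its class, 205 steps computed alike, the median is 18% and eight of ten lie between 16% and 20%: this step lies at the lower edge of that span, within a point of its end. Halved at the median of their reaction energies, -75.4 kcal/mol, these steps show a median of 17% at the saddle points of the more downhill half and of 19% in the other half: in this class the bonds have come less far at the saddle points of the more downhill steps; this step is of the less downhill half. Three classes computed alike, in the order of their median reaction energies, each with that median and with the median of how far the bonds have come at its saddle points: this step's class, 205 steps: -75.4 kcal/mol, 18%; a four-electron ring opening of a 2H-oxete, 209 steps: -27.6 kcal/mol, 48%; a retro-Diels-Alder loss of an alkyne from a 7-oxanorbornadiene to a furan, 90 steps: +11.2 kcal/mol, 60%. In this step's class the bonds have come within 2 points of the class's median in eight of ten or more of the steps: so much to allow for on a next step of the class; less far the more downhill that next step is.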